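Which groups sit on the atoms that have to react? The drawing answers that: `C1CC1[N+:11]#[C-:10].CO[c:8]1[n:9][n:7][c:1](OC)[n:5][n:4]1>>CO[C@:8]12/[C:10](=[N:11]\C3CC3)[C@:1](OC)([N:7]=[N:9]1)[N:5]=[N:4]2`. The tetrazine is a six-membered ring. A methoxy group sits on C1 and another on C8, and these two carbons stand opposite each other. The cyclopropyl group sits on N11, the neighbour of C10, and C10 is the terminal carbon of the isocyanide.

The step drawn here, read from left to right, is a [4+1] cycloaddition of an isocyanide to a 1,2,4,5-tetrazine.

C10-C8 forms and C10-C1 forms. N4-N5 rises to a double bond, N7-N9 rises to a double bond, and C10-N11 drops from a triple to a double bond.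

What should such a step cost? The forecaster reasoned that the lone pair on C10 would pass into an electron-poor ring. It expected the two methoxy groups to raise the ring's accepting orbital and to shield C1 and C8. The forecaster concluded that these groups should make the barrier somewhat harder to cross. What should the step release? The forecaster expected two new carbon-carbon sigma bonds and an ordinary imine carbon to release considerable energy. It expected the lost ring stabilisation and the bicyclic frame to temper that gain, and the net step should still run clearly downhill.

A figure needs its terms first: what follows is electronic energy at ωB97M-V/def2-TZVP on geometries from B3LYP-D3(BJ)/def2-SVP in the gas phase, with each barrier counted from the separated molecules, wherever nothing else is named. How high is the saddle point, then? The calculation finds a 21.0 kcal/mol barrier above the separated molecules, in electronic energy at ωB97M-V/def2-TZVP//B3LYP-D3(BJ)/def2-SVP in the gas phase. The blind forecast of 20.0 kcal/mol for the barrier in electronic energy above the separated molecules at ωB97M-V/def2-TZVP//B3LYP-D3(BJ)/def2-SVP in the gas phase turned out 1.0 kcal/mol too low, which counts as a hit.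

But is bare electronic energy the right thing to quote? Zero-point energy is the vibrational energy that a molecule keeps even in its lowest state. Once that term is included, the climb comes to a 21.7 kcal/mol barrier above the separated molecules, in electronic energy with zero-point energy at ωB97M-V/def2-TZVP//B3LYP-D3(BJ)/def2-SVP in the gas phase. Enthalpy brings a 21.3 kcal/mol barrier above the separated molecules, in enthalpy at ωB97M-V/def2-TZVP//B3LYP-D3(BJ)/def2-SVP in the gas phase.

What does free energy do to the picture? Here the same saddle point stands at a 33.3 kcal/mol barrier above the separated molecules, in free energy (harmonic, 1 atm) at ωB97M-V/def2-TZVP//B3LYP-D3(BJ)/def2-SVP in the gas phase. Does the handling of the low modes matter? The Grimme treatment gives a 34.7 kcal/mol barrier above the separated molecules, in free energy (low modes after Grimme, 1 atm) at ωB97M-V/def2-TZVP//B3LYP-D3(BJ)/def2-SVP in the gas phase.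

And the standard state, which still has to be chosen? The harmonic route ends at a 31.5 kcal/mol barrier above the separated molecules, in free energy (harmonic, 1 M) at ωB97M-V/def2-TZVP//B3LYP-D3(BJ)/def2-SVP in the gas phase. The Grimme route ends at a 32.8 kcal/mol barrier above the separated molecules, in free energy (low modes after Grimme, 1 M) at ωB97M-V/def2-TZVP//B3LYP-D3(BJ)/def2-SVP in the gas phase.

Where does the step lead? The path closes with a 10.0 kcal/mol reaction energy between the minima at the two ends of the path, in electronic energy at ωB97M-V/def2-TZVP//B3LYP-D3(BJ)/def2-SVP in the gas phase. The same two minima also come to a 12.8 kcal/mol reaction energy between the minima at the two ends of the path, in electronic energy at B3LYP-D3(BJ)/def2-SVP in the gas phase. The balance of the two sides comes to a -0.2 kcal/mol reaction energy between the separate, relaxed molecules of the two sides, in electronic energy at ωB97M-V/def2-TZVP//B3LYP-D3(BJ)/def2-SVP in the gas phase. The blind forecast of -22.0 kcal/mol for the reaction energy in electronic energy between the separate, relaxed molecules of the two sides at ωB97M-V/def2-TZVP//B3LYP-D3(BJ)/def2-SVP in the gas phase turned out 21.8 kcal/mol too low.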